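`C[S@+:1]([CH2-:8])[CH2:9][CH2:6]c1ccoc1`

The sulfur S1 bears a formal positive charge and three carbon groups: a methyl group, the methylene C8 with a formal negative charge, and the methylene C9. C9 is bonded to C6, a second methylene, which holds H6 and a furan ring. The step as drawn is `C[S@+:1]([CH2-:8])[CH2:9][CH2:6]c1ccoc1>>C[S:1][CH3:8].c1cc([CH:6]=[CH2:9])co1`. The H6-C8 bond forms, the H6-C6 and C9-S1 bonds break, and C6-C9 rises to a double bond in the alkene, which keeps the furan ring on C6. The sulfur leaves as a neutral sulfide that carries the methyl group and C8.

The step drawn here, read from left to right, is an alpha',beta elimination of a free sulfonium ylide over five centres, the ylide carbon taking the beta hydrogen, giving an alkene and a sulfide.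

The forecaster reasoned that the ylide carbon C8 would be a strong internal base for H6. It reasoned that the furan ring would delocalise the negative character developing at C6. The sulfonium group should be an excellent leaving group, and the geometry of the hydrogen transfer should be easy to reach. A transfer between two carbons was expected to need some order in the transition state, and that order was expected to keep the barrier from being trivial. For the overall energy, the forecaster reasoned that neutralising the charge separation between S1 and C8 would supply the main driving force. Conjugation of the new alkene with the furan ring should add to it. The exchange of bonds itself was expected to be roughly thermoneutral.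

For the numbers ahead, energies are given in electronic energy at ωB97M-V/def2-TZVP//B3LYP-D3(BJ)/def2-SVP in the gas phase, unless something else is named, and a barrier is counted from the reactant at its lowest located minimum. The climb to the saddle point comes to a barrier of 17.8 kcal/mol in electronic energy above the reactant at its lowest located minimum at ωB97M-V/def2-TZVP//B3LYP-D3(BJ)/def2-SVP in the gas phase. The blind forecast of 18.0 kcal/mol for the barrier in electronic energy above the reactant at its lowest located minimum at ωB97M-V/def2-TZVP//B3LYP-D3(BJ)/def2-SVP in the gas phase lies 0.2 kcal/mol over the calculated value and counts as a hit. With the zero-point term included, the step has a barrier of 15.5 kcal/mol in electronic energy with zero-point energy above the reactant at its lowest located minimum at ωB97M-V/def2-TZVP//B3LYP-D3(BJ)/def2-SVP in the gas phase. The enthalpy scale gives a barrier of 15.1 kcal/mol in enthalpy above the reactant at its lowest located minimum at ωB97M-V/def2-TZVP//B3LYP-D3(BJ)/def2-SVP in the gas phase.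

The free energy of activation is the free energy of the transition state minus that of the reactant, and it is the quantity that enters the rate constant in transition-state theory. The harmonic treatment yields a barrier of 16.0 kcal/mol in free energy (harmonic, 1 atm) above the reactant at its lowest located minimum at ωB97M-V/def2-TZVP//B3LYP-D3(BJ)/def2-SVP in the gas phase. The treatment of the low modes enters with a barrier of 16.0 kcal/mol in free energy (low modes after Grimme, 1 atm) above the reactant at its lowest located minimum at ωB97M-V/def2-TZVP//B3LYP-D3(BJ)/def2-SVP in the gas phase. The change of standard state appears in a barrier of 16.0 kcal/mol in free energy (harmonic, 1 M) above the reactant at its lowest located minimum at ωB97M-V/def2-TZVP//B3LYP-D3(BJ)/def2-SVP in the gas phase and in a barrier of 16.0 kcal/mol in free energy (low modes after Grimme, 1 M) above the reactant at its lowest located minimum at ωB97M-V/def2-TZVP//B3LYP-D3(BJ)/def2-SVP in the gas phase.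

The count may also start at the path itself, which yields a barrier of 17.8 kcal/mol in electronic energy above the minimum at the reactant end of the path at ωB97M-V/def2-TZVP//B3LYP-D3(BJ)/def2-SVP in the gas phase.

The step has a reaction energy in electronic energy between the minima at the two ends of the path at B3LYP-D3(BJ)/def2-SVP in the gas phase that comes to -39.8 kcal/mol. It also has a reaction energy in electronic energy between the minima at the two ends of the path at ωB97M-V/def2-TZVP//B3LYP-D3(BJ)/def2-SVP in the gas phase that comes to -33.6 kcal/mol. The products end with a reaction energy in electronic energy between the separate, relaxed molecules of the two sides at ωB97M-V/def2-TZVP//B3LYP-D3(BJ)/def2-SVP in the gas phase that comes to -30.5 kcal/mol. The blind forecast of -35.0 kcal/mol for the reaction energy in electronic energy between the separate, relaxed molecules of the two sides at ωB97M-V/def2-TZVP//B3LYP-D3(BJ)/def2-SVP in the gas phase lies 4.5 kcal/mol under the calculated value.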